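`Cl/[C:5](=[CH:2]/[CH:3]=[CH:11]\[CH:9]=[CH2:6])[CH2:8]c1ccccc1`

Two substituents stand near the reacting atoms as drawn: a phenyl group on C8 and a chlorine on C5, the carbon next to C8. C8 also carries two hydrogens, one of them H8. At the other end of the chain, C6 is a methylene end, bonded to C9 and otherwise to hydrogen alone.

The step in full is `Cl/[C:5](=[CH:2]/[CH:3]=[CH:11]\[CH:9]=[CH2:6])[CH2:8]c1ccccc1>>Cl[C:5](/[CH:2]=[CH:3]\[CH:11]=[CH:9]/[CH3:6])=[CH:8]\c1ccccc1`.

The step drawn here, read from left to right, is a [1,7]-sigmatropic hydrogen shift.

What is the reactant? It is an open triene with three double bonds in a row, between C5 and C2, between C3 and C11, and between C9 and C6. The central double bond, between C3 and C11, is drawn cis. Across the double bond at C5, the chlorine stands trans to C3, and C8 stands cis to C3.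

Which bonds to hydrogen change? H8 is the one hydrogen that changes carbons: H8-C8 breaks and H8-C6 forms.

What happens in the carbon skeleton? No carbon-carbon bond forms or breaks outright. C8-C5, C2-C3 and C11-C9 each rise to a double bond, while C5-C2, C3-C11 and C9-C6 each drop to a single bond.

What is new in the product, `[CH3:6]\[CH:9]=[CH:11]/[CH:3]=[CH:2]\[C:5](Cl)=[CH:8]\c1ccccc1`? C6 now ends the chain as a methyl group bearing the former H8. C8 bears the phenyl group and one hydrogen on its new double bond to C5, with the phenyl group cis to the chlorine, which stays on C5. The two new double bonds within the chain, between C2 and C3 and between C11 and C9, are both drawn cis.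

Counted from the reactant at its lowest located minimum: electronic energies, gas phase, geometries from B3LYP-D3(BJ)/def2-SVP throughout.

At B3LYP-D3(BJ)/def2-SVP this step's barrier is 21.4 kcal/mol, at ωB97M-V/def2-TZVP 28.2 kcal/mol: a move by +6.8 kcal/mol.

The class's own record, 210 steps computed alike: a median move of +6.5 kcal/mol, eight of ten from +5.6 kcal/mol to +7.4 kcal/mol: this step lies inside that span.

The barrier at B3LYP-D3(BJ)/def2-SVP with the class's median added came within 0.9 kcal/mol of the barrier at ωB97M-V/def2-TZVP in eight of ten or more of these steps: allow for as much on a next step of the class.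

For this step too the sum came within the allowance: 27.9 kcal/mol, 0.3 kcal/mol from its barrier at ωB97M-V/def2-TZVP; taken as it is, the barrier at B3LYP-D3(BJ)/def2-SVP misses that at ωB97M-V/def2-TZVP by 6.8 kcal/mol; this step is one of the 210 steps counted.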